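`CC(C)(C)CC[S@H+:2][SiH2-:1]`

Two bonds are in play, Si1-H2 and S2-H2, in this reaction: `CC(C)(C)CC[S@H+:2][SiH2-:1]>>CC(C)(C)CC[S:2][SiH3:1]`. Si1-H2 forms and S2-H2 breaks in the same step, so H2 travels from sulfur to the silicon next door. On the left, S2 carries a formal plus charge and Si1 a formal minus charge; on the right, both charges are gone. The carbon chain on sulfur, ending in a tert-butyl group, is drawn alike on both sides.

The step drawn here, read from left to right, is a shift of a hydrogen from sulfur to silicon in the Lewis adduct of a silylene with a single thiol molecule, the second half of the insertion into the S-H bond, computed in the gas phase.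

Anyone planning around this step wants one figure for the climb, yet a single saddle point can be quoted in several ways. How high is the climb from the adduct? What happens to the figure when the kind of energy changes? What happens when the method changes on the same structures?

For what comes next, unless something else is named, an energy here is an electronic energy at ωB97M-V/def2-TZVP on geometries from B3LYP-D3(BJ)/def2-SVP in the gas phase and a barrier is counted from the reactant at its lowest located minimum. The step comes with a 19.4 kcal/mol barrier at ωB97M-V/def2-TZVP//B3LYP-D3(BJ)/def2-SVP in the gas phase, in electronic energy, above the reactant at its lowest located minimum.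

Zero-point energy is the next correction, and with it the step has a 17.3 kcal/mol barrier at ωB97M-V/def2-TZVP//B3LYP-D3(BJ)/def2-SVP in the gas phase, in electronic energy with zero-point energy, above the reactant at its lowest located minimum. On the method behind the geometries, the barrier, counted from the reactant at its lowest located minimum, falls by 2.1 kcal/mol when electronic energy with zero-point energy takes the place of electronic energy at B3LYP-D3(BJ)/def2-SVP in the gas phase. Enthalpy places the step at a 17.1 kcal/mol barrier at ωB97M-V/def2-TZVP//B3LYP-D3(BJ)/def2-SVP in the gas phase, in enthalpy, above the reactant at its lowest located minimum. For the same method, the barrier, counted from the reactant at its lowest located minimum, falls by 2.3 kcal/mol when enthalpy takes the place of electronic energy at B3LYP-D3(BJ)/def2-SVP in the gas phase.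

Free energy comes in four versions here. The harmonic version has a 17.4 kcal/mol barrier at ωB97M-V/def2-TZVP//B3LYP-D3(BJ)/def2-SVP in the gas phase, in free energy (harmonic, 1 atm), above the reactant at its lowest located minimum. Again on the method behind the geometries, the barrier, counted from the reactant at its lowest located minimum, falls by 2.0 kcal/mol when free energy (harmonic, 1 atm) takes the place of electronic energy at B3LYP-D3(BJ)/def2-SVP in the gas phase. With the low modes treated apart, the step has a 17.4 kcal/mol barrier at ωB97M-V/def2-TZVP//B3LYP-D3(BJ)/def2-SVP in the gas phase, in free energy (low modes after Grimme, 1 atm), above the reactant at its lowest located minimum. The standard state of a free energy for a dissolved substance is the fixed concentration of that substance to which the value is referred. With that choice changed, the harmonic version has a 17.4 kcal/mol barrier at ωB97M-V/def2-TZVP//B3LYP-D3(BJ)/def2-SVP in the gas phase, in free energy (harmonic, 1 M), above the reactant at its lowest located minimum. The version with treated low modes has a 17.4 kcal/mol barrier at ωB97M-V/def2-TZVP//B3LYP-D3(BJ)/def2-SVP in the gas phase, in free energy (low modes after Grimme, 1 M), above the reactant at its lowest located minimum.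

Now hold the structures still and change the method. Level after level on the same structures (the saddle point and the minima on both sides, from B3LYP-D3(BJ)/def2-SVP), the barrier in electronic energy above the reactant at its lowest located minimum in the gas phase reads 15.8 kcal/mol at B3LYP-D3(BJ)/def2-SVP, 17.6 kcal/mol at B3LYP/6-31G(d), 17.0 kcal/mol at B3LYP-D3(BJ)/def2-TZVP, 15.2 kcal/mol at PBE0-D3(BJ)/def2-SVP and 19.4 kcal/mol at ωB97M-V/def2-TZVP. Each alternative can also be set against the method behind the geometries. With B3LYP-D3(BJ)/def2-SVP as the reference, B3LYP/6-31G(d)//B3LYP-D3(BJ)/def2-SVP gives a barrier, counted from the reactant at its lowest located minimum, that is 1.8 kcal/mol higher, in electronic energy in the gas phase. Next, with B3LYP-D3(BJ)/def2-SVP as the reference, B3LYP-D3(BJ)/def2-TZVP//B3LYP-D3(BJ)/def2-SVP gives a barrier, counted from the reactant at its lowest located minimum, that is 1.2 kcal/mol higher, in electronic energy in the gas phase. Then, with B3LYP-D3(BJ)/def2-SVP as the reference, PBE0-D3(BJ)/def2-SVP//B3LYP-D3(BJ)/def2-SVP moves the barrier, counted from the reactant at its lowest located minimum, by no more than 0.6 kcal/mol, in electronic energy in the gas phase: the two values count as about the same.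

The step ends at the neutral sulfur-silicon compound on the right. The step has a reaction energy of -43.4 kcal/mol at B3LYP-D3(BJ)/def2-SVP in the gas phase, in electronic energy, between the minima at the two ends of the path. The path closes with a reaction energy of -44.5 kcal/mol at ωB97M-V/def2-TZVP//B3LYP-D3(BJ)/def2-SVP in the gas phase, in electronic energy, between the minima at the two ends of the path.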